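Trimethylsilyl group on one ring carbon, cyanomethyl group on its neighbour, carbonyl on the other side of the silyl-bearing carbon: that is what the drawing of the reaction offers, `C[Si](C)(C)[C@@H:4]1[C:2](=O)[CH:3]=[C:7]1CC#N>>C[Si](C)(C)/[CH:4]=[C:7](/CC#N)[CH:3]=[C:2]=O`. The step drawn here, read from left to right, is an electrocyclic ring opening of a cyclobutenone to a vinylketene.

The reactant has a four-membered ring, and its members are C2, C3, C7 and C4. C2 is the carbonyl carbon. It is bonded to C3 on one side and to C4 on the other. C3 bears one hydrogen and is joined to C7 by the ring's one carbon-carbon double bond. C7 bears the cyanomethyl group, a methylene carrying the cyano group, and closes the ring through a single bond to C4. C4 is the saturated ring carbon: it bears one hydrogen and the trimethylsilyl group, and it is the one stereocentre as drawn. So the carbonyl carbon has an alkene carbon on one side and the silyl-bearing carbon on the other.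

All four ring bonds change in this step. C2-C4 breaks, and the ring is gone; no new connection between atoms forms. C2-C3 rises to a double bond, which gives the ketene end of the product, where C2 bears its oxygen and has two double bonds. C3-C7 drops to a single bond, and that single bond now links the two unsaturated parts of the open chain. C7-C4 rises to a double bond, which makes C4 an alkene carbon with its hydrogen and silyl group, and the stereocentre is gone. The cyanomethyl group stays on C7, and the drawing gives the new double bond a defined geometry.

B3LYP-D3(BJ)/def2-SVP for energies, geometries and harmonic frequencies alike, an ideal gas at 298.15 K and 1 atm; in this class one molecule passes through the saddle point, and barriers count from the reactant at its lowest located minimum. From electronic to Gibbs free energy a barrier adds three changes: zero-point energy, thermal enthalpy, and entropy times minus the temperature. This reaction's barrier: 21.6 kcal/mol in electronic energy, 19.3 kcal/mol in free energy; the correction is -2.3 kcal/mol. One molecule keeps its translation and nearly all its rotation: the entropy term alone comes to -0.7 kcal/mol. Four in five of 606 counted reactions of the class show a correction from -2.4 kcal/mol to -1.3 kcal/mol, median -1.8 kcal/mol; here it lies inside that range. Among these reactions a correction of -1.8 kcal/mol brought the electronic barrier to the one in free energy, within a margin of 0.6 kcal/mol, in at least four cases in five. 21.6 kcal/mol less 1.8 kcal/mol leaves 19.8 kcal/mol; computed: 19.3 kcal/mol; the gap, 0.5 kcal/mol, lies inside the margin.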